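The bonds to be made in `[CH:5]#[N+:4][NH-:6].C[C:2](c1ncco1)=[O:3]>>C[C@:2]1(c2ncco2)[NH:6][N:4]=[CH:5][O:3]1` are C5-O3 and N6-C2, and none is broken outright. The step drawn here, read from left to right, is a 1,3-dipolar cycloaddition of a nitrile imine to a carbonyl group.

One reactant, `[CH:5]#[N+:4][NH-:6]`, is a chain of three atoms apart from its hydrogens. C5 stands at one end, carries one hydrogen and is joined to N4 by a triple bond. N4 is the middle atom and carries the formal positive charge. N6 stands at the other end, carries one hydrogen and the formal negative charge, and is joined to N4 by a single bond. The other reactant, `C[C:2](c1ncco1)=[O:3]`, is a ketone. Its carbonyl carbon C2 is double-bonded to O3 and bears a methyl group and an oxazole ring. That ring is attached through its carbon between the ring nitrogen and the ring oxygen, and none of its atoms carries a label.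

The two ends of the chain go to the two ends of the carbonyl group: C5 to the oxygen O3, and N6 to the carbon C2. The new bond C5-O3 forms at the carbon end of the chain, and the new bond N6-C2 forms at its nitrogen end. C5-N4 drops to a double bond. O3-C2 drops to a single bond. At the transition state, C2, O3, C5, N4 and N6 form a ring of five atoms.

The product `C[C@:2]1(c2ncco2)[NH:6][N:4]=[CH:5][O:3]1` contains a new five-membered ring with one oxygen and two nitrogens. C2 now bears the methyl group, the oxazole ring, O3 and N6, and is drawn as a single stereocentre. C5 and N6 each still carry their hydrogen, and the formal charges are gone.

Both barriers count from the separated molecules, at B3LYP-D3(BJ)/def2-SVP in the gas phase, with geometries and harmonic frequencies of that level; in this class two molecules meet at the saddle point. Vibrations keep half a quantum each even at absolute zero: the zero-point energy; its change on the way to the saddle point goes into the barrier. 5.8 kcal/mol in electronic energy, 7.0 kcal/mol with zero-point energy: a correction of +1.2 kcal/mol. In the 39 reactions counted for this class the median correction is +1.4 kcal/mol, four in five from +0.8 kcal/mol to +1.9 kcal/mol. Among these reactions a correction of +1.4 kcal/mol brought the electronic barrier to the one with zero-point energy, within a margin of 0.6 kcal/mol, in at least four cases in five. 5.8 kcal/mol plus 1.4 kcal/mol makes 7.2 kcal/mol; computed: 7.0 kcal/mol; the gap, 0.2 kcal/mol, lies inside the margin.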